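One bond has to be broken in `O=[C:3]1[CH:6]=[C:1](Cl)[C@H:5]1Cl>>O=[C:3]=[CH:6]/[C:1](Cl)=[CH:5]/Cl`, C3-C5, and no new bond between unjoined atoms has to be made; the other changes are changes of order among bonds already present. As drawn, from left to right, this step is an electrocyclic ring opening of a cyclobutenone to a vinylketene. In the reactant, C3, C6, C1 and C5 make up a four-membered ring. C3 is the carbonyl carbon, with its oxygen outside the ring, and it is bonded to C6 and to C5. C6 carries one hydrogen and is joined to C1 by the ring double bond. C1 carries a chlorine and is bonded to C5. C5 is the saturated ring carbon: it carries a second chlorine and a hydrogen, and it is a stereocentre drawn in one configuration. The two chlorines therefore stand on neighbouring ring atoms, and the bond that breaks joins the carbonyl carbon to the saturated carbon. C3-C5 breaks, and the ring opens. C3-C6 rises to a double bond, C6-C1 drops to a single bond, and C1-C5 rises to a double bond. C3 now bears two double bonds, one to oxygen and one to C6, at one end of an open chain. C5, at the other end, keeps its chlorine and hydrogen and is no longer a stereocentre, with that chlorine drawn trans to C6 across C1-C5. Both barriers are electronic energies in the gas phase, counted from the reactant at its lowest located minimum, on geometries from B3LYP-D3(BJ)/def2-SVP. Between B3LYP/def2-SVP and B3LYP-D3(BJ)/def2-SVP this step's barrier moves by -0.4 kcal/mol: from 21.3 kcal/mol to 20.9 kcal/mol. The 578 steps of its class computed alike show -0.5 kcal/mol in the median for that change, eight of ten between -1.3 kcal/mol and +0.1 kcal/mol: this step lies inside that span. The class's median move, -0.5 kcal/mol, is small: what counts on a next step of this class computed alike is the allowance: the barrier at B3LYP/def2-SVP with the median added came within 0.8 kcal/mol of the barrier at B3LYP-D3(BJ)/def2-SVP in eight of ten or more of these steps. For this step too the sum came within the allowance: 20.8 kcal/mol, 0.1 kcal/mol from its barrier at B3LYP-D3(BJ)/def2-SVP.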